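Question: for the ring closure between `CCC(=[N+]=[N-])C(=O)OC` and `C#CC(F)(F)F`, follow the path from the reactants to the product, say where the top of the climb lies, and give the height of the barrier.

At the reactant end there are two separate molecules. In `CC[C:9](C(=O)OC)=[N+:2]=[N-:4]` the carbon C9 carries an ethyl group and a methyl ester group and is drawn with a double bond to N2; N2 bears the formal positive charge and is doubly bonded to the terminal N4, which bears the formal negative charge. In `FC(F)(F)[C:6]#[CH:3]` the triple bond joins C6, which holds the trifluoromethyl group, and C3, which holds a hydrogen. The product `CC[C@:9]1(C(=O)OC)[N:2]=[N:4][C:6](C(F)(F)F)=[CH:3]1` is a ring of five atoms in which C9 is bonded to C3 and N4 to C6. Two bonds form: C9-C3 is a new bond, and N4-C6 is a new bond. Inside the partners, C9-N2 drops to a single bond and C3-C6 drops to a double bond. No bond breaks. C9 ends as a carbon with four different neighbours, holding the ethyl group, the ester group, N2 and C3.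

Three things are open. How do the two carbon and nitrogen ends stand when the bond changes start, and what has the energy reached there? Where in the course of the bond changes does the transition state lie? How high is it?

Two conventions come before any number. For the energies, barriers are counted from the complex of the two partners; unless something else is named they are given in electronic energy, in the gas phase, at B3LYP-D3(BJ)/def2-SVP. For the bonding, bond orders are Wiberg bond orders in the IAO basis and charges are IAO charges.

The place to look at the start of the stretch is the pair of gaps that the new bonds have to close, one at each end of the three-atom unit C9, N2, N4. The calculation finds that at 3% of the stretch of the path in which the bonds change the electronic energy at B3LYP-D3(BJ)/def2-SVP in the gas phase is 10.3 kcal/mol above the complex of the two partners, with C9-C3 at 2.57 Å (bond order 0.07), N4-C6 at 2.63 Å (0.05).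

What to watch next is the same pair of distances, with their bond orders, at the top of the energy profile. Here the reacting atoms C9, N2, N4, C6 and C3 form a ring of five atoms, and the ester carbonyl group is s-trans to the reacting C9-N2 double bond. In the optimised path, at 35% of that stretch the energy is 17.0 kcal/mol, with C9-C3 at 2.20 Å (bond order 0.31), N4-C6 at 2.29 Å (0.25). On the position of this point, judged by how far the bond changes have come, the transition state is early.

Do the changes come in separate phases? In the computed profile, along the path the bonds change in one stage.

That leaves the height. The path's own level puts the climb at a 17.0 kcal/mol barrier in electronic energy above the complex of the two partners at B3LYP-D3(BJ)/def2-SVP in the gas phase. A single-point energy on the same geometries yields a 17.8 kcal/mol barrier in electronic energy above the complex of the two partners at ωB97M-V/def2-TZVP//B3LYP-D3(BJ)/def2-SVP in the gas phase.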